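`CC(=O)N(C)c1cccc[c:3]1[O:8][C:1](C)=[S:2]`

Groups first, read straight off the drawing. C3 is a benzene ring carbon and carries O8; the ring carbon next to C3 carries an amide nitrogen, which bears a methyl group and an acetyl group. That acetyl group has its own carbonyl oxygen, unlabelled, and it is a different atom from O8. O8 links C3 to C1, C1 carries a methyl group, and S2 is double-bonded to C1 and bonded to nothing else. The whole step as drawn: `CC(=O)N(C)c1cccc[c:3]1[O:8][C:1](C)=[S:2]>>CC(=O)N(C)c1cccc[c:3]1[S:2][C:1](C)=[O:8]`. As drawn, from left to right, this step is a 1,3 shift of an aryl group from oxygen to sulfur in O-aryl thiono compounds.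

The two structures are isomers: no atom enters or leaves. The aryl ring moves as one unit, and its point of attachment is C3. At that carbon C3-O8 breaks and C3-S2 forms, with sulfur taking the ring position that oxygen held. At C1 the two heteroatoms swap bond types: O8-C1 rises to a double bond, and C1-S2 drops to a single bond. New in the product is a thioester: C3 now bears S2, S2 bridges the ring and C1, and C1 bears O8 as its carbonyl oxygen next to its methyl group.

Geometries from B3LYP-D3(BJ)/def2-SVP; on them electronic energies in the gas phase, barriers from the reactant at its lowest located minimum. Between B3LYP-D3(BJ)/def2-SVP and ωB97M-V/def2-TZVP this step's barrier moves by +1.8 kcal/mol: from 41.7 kcal/mol to 43.5 kcal/mol. The moves of 253 steps computed alike in its class have the median +1.6 kcal/mol; between +1.0 kcal/mol and +2.2 kcal/mol fall eight of ten moves: this step lies inside that span. The ωB97M-V/def2-TZVP barrier of a next step computed alike is estimated from its B3LYP-D3(BJ)/def2-SVP barrier by adding the class's median, and 0.6 kcal/mol is the allowance: it held in eight of ten or more of these steps. With no median added, this step's two barriers, 41.7 kcal/mol and 43.5 kcal/mol, are 1.8 kcal/mol apart; the sum with the median is 43.3 kcal/mol, 0.2 kcal/mol the distance left: within the allowance. The 253 steps counted include this step.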